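Look at the board with me: `FC(F)[C:5]#[N+:3][S-:8].COC(=O)O[CH:4]=[C:6](C)C>>COC(=O)O[C@@H:4]1[C:5](C(F)F)=[N:3][S:8][C:6]1(C)C`. Start on the left and read what is drawn at the atoms that take part. What sits on C5? A difluoromethyl group, one carbon carrying two fluorines and one hydrogen. It is the one substituent on C5, whose other bonds all go to N3. Move along the chain and you reach N3, which bears a formal positive charge and is joined only to C5 and S8. At the end stands S8, with a formal negative charge and no other neighbour.

Now take the second molecule, `COC(=O)O[CH:4]=[C:6](C)C`. Are its two alkene carbons alike? No. C4 carries one hydrogen and an oxygen, and that oxygen belongs to a methyl carbonate group. Follow the group outward and you pass the carbonyl carbon, then a methoxy group at its far end. C6 carries two methyl groups and no hydrogen.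

The step drawn here, read from left to right, is a 1,3-dipolar cycloaddition of a nitrile sulfide to an alkene.

Which atoms meet? Read the labels across the arrow. C5 is joined to C4 on the right, and S8 is joined to C6. Two bonds form, then: C5-C4 and S8-C6. What happens to the multiple bonds of the two partners? C5-N3 drops to a double bond. C4-C6 drops to a single bond. The formal charges on N3 and S8 are gone in the product as drawn, where N3 has its double bond to C5 and a single bond to S8.

Now count the ring in the product, `COC(=O)O[C@@H:4]1[C:5](C(F)F)=[N:3][S:8][C:6]1(C)C`. Walk from C4 to C5, on to N3, on to S8, on to C6 and back to C4: the ring is five-membered, with its nitrogen and sulfur adjacent. Where have the groups gone? The difluoromethyl group stays on C5, now a ring carbon doubly bonded to N3. The hydrogen and the methyl carbonate oxygen stay on C4, which is drawn with a defined configuration and stands between C5 and C6. The two methyl groups stay on C6, whose ring neighbours are S8 and C4. Every substituent you met on the left is still in place on the right; what has changed is the bonding among C5, N3, S8, C6 and C4.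

A bond's progress is the share made of its change in Wiberg bond order from end to end of the path; the energies, electronic, in the gas phase, at B3LYP-D3(BJ)/def2-SVP, count from the complex of the two partners. This step's barrier is 14.8 kcal/mol and its reaction energy -35.4 kcal/mol. The saddle point has C5-C4 at 2.21 Å (bond order 0.30) and S8-C6 at 2.83 Å (bond order 0.23). At the saddle point the two forming bonds have come 28% of their way on the mean; its class, 410 steps computed alike, has a median of 27%, with eight of ten from 22% to 32%: this step lies inside that span. Cut in two at their median reaction energy, -33.6 kcal/mol, these steps part so: the more downhill half has its saddle points at a median of 26%, the other half at 29%: in this class the bonds have come less far at the saddle points of the more downhill steps; this step is of the more downhill half. Taken class by class, 87 classes computed alike: the classes' saddle points lie at a median of 27% in the third with the most downhill median reaction energies (-107.9 kcal/mol to -31.5 kcal/mol), 39% in the middle third, 51% in the third at the uphill end (-9.5 kcal/mol to +39.7 kcal/mol); this step's class, at -33.6 kcal/mol, belongs to the first third; for related steps textbooks know this direction, the more downhill the earlier the saddle point, as the Hammond postulate. Within 5 points of the median of this step's class: there lie eight of ten or more of its steps, and so much a next step of the class has to allow for; less far the more downhill that next step is. With the geometries unchanged, a better level, ωB97M-V/def2-TZVP, gives this step a reaction energy of -46.8 kcal/mol. At ωB97M-V/def2-TZVP the median reaction energy for this step's class would be about -44 kcal/mol in place of -33.6 kcal/mol.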